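In the step drawn as `C[C:5]1(C)[CH2:8][N:1](c2c(F)c(F)c(F)c(F)c2F)[C:7]1=O>>C[C:5](C)=[CH2:8].O=[C:7]=[N:1]c1c(F)c(F)c(F)c(F)c1F`, two methyl groups sit on C5, which is bonded to the carbonyl carbon C7; C8 is a methylene group bonded to N1, and N1 bears a phenyl ring with five fluorine atoms. The four-membered ring of the drawn reactant holds N1, C7, C5 and C8. As drawn, from left to right, this step is a [2+2] cycloreversion of a beta-lactam to an alkene and an isocyanate. The bonds C5-C7 and C8-N1 break. C5-C8 rises to a double bond, and N1-C7 rises to a double bond.

How high does the saddle point stand above the reactant? What does the overall change cost between the separate molecules? And how far do these two numbers differ from level to level? The saddle point and the minima on both sides were optimised at B3LYP-D3(BJ)/def2-SVP; each other level named below is a single point on those geometries. The setting, unless another is named: electronic energy, B3LYP-D3(BJ)/def2-SVP, the gas phase, with a barrier measured from the reactant at its lowest located minimum. For the step itself, the calculation gives a 52.5 kcal/mol barrier in electronic energy above the reactant at its lowest located minimum at B3LYP-D3(BJ)/def2-SVP in the gas phase. For the overall change, the computed value is a reaction energy that comes to 16.1 kcal/mol in electronic energy between the separate, relaxed molecules of the two sides at B3LYP-D3(BJ)/def2-SVP in the gas phase.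

Basis sets come next. The first single point changes the basis set alone and yields a 50.1 kcal/mol barrier in electronic energy above the reactant at its lowest located minimum at B3LYP-D3(BJ)/6-31G(d)//B3LYP-D3(BJ)/def2-SVP in the gas phase. For the overall change it yields a reaction energy that comes to 16.5 kcal/mol in electronic energy between the separate, relaxed molecules of the two sides at B3LYP-D3(BJ)/6-31G(d)//B3LYP-D3(BJ)/def2-SVP in the gas phase. In terms of the shift, going from B3LYP-D3(BJ)/def2-SVP to B3LYP-D3(BJ)/6-31G(d)//B3LYP-D3(BJ)/def2-SVP, in electronic energy in the gas phase, lowers the barrier, counted from the reactant at its lowest located minimum, by 2.4 kcal/mol. A second single point, again with a change of basis set alone, returns a 47.8 kcal/mol barrier in electronic energy above the reactant at its lowest located minimum at B3LYP-D3(BJ)/def2-TZVP//B3LYP-D3(BJ)/def2-SVP in the gas phase. The overall change there comes out as a reaction energy that comes to 9.2 kcal/mol in electronic energy between the separate, relaxed molecules of the two sides at B3LYP-D3(BJ)/def2-TZVP//B3LYP-D3(BJ)/def2-SVP in the gas phase. Here going from B3LYP-D3(BJ)/def2-SVP to B3LYP-D3(BJ)/def2-TZVP//B3LYP-D3(BJ)/def2-SVP, in electronic energy in the gas phase, lowers the barrier, counted from the reactant at its lowest located minimum, by 4.7 kcal/mol.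

Three further levels bring in other functionals. The first of them returns a 54.2 kcal/mol barrier in electronic energy above the reactant at its lowest located minimum at M06-2X/def2-TZVP//B3LYP-D3(BJ)/def2-SVP in the gas phase. For the overall change, this single point supplies a reaction energy that comes to 13.7 kcal/mol in electronic energy between the separate, relaxed molecules of the two sides at M06-2X/def2-TZVP//B3LYP-D3(BJ)/def2-SVP in the gas phase. As a shift, going from B3LYP-D3(BJ)/def2-SVP to M06-2X/def2-TZVP//B3LYP-D3(BJ)/def2-SVP, in electronic energy in the gas phase, raises the barrier, counted from the reactant at its lowest located minimum, by 1.7 kcal/mol. The second of these levels delivers a 53.5 kcal/mol barrier in electronic energy above the reactant at its lowest located minimum at PBE0-D3(BJ)/def2-TZVP//B3LYP-D3(BJ)/def2-SVP in the gas phase. Its companion figure for the overall change is a reaction energy that comes to 18.4 kcal/mol in electronic energy between the separate, relaxed molecules of the two sides at PBE0-D3(BJ)/def2-TZVP//B3LYP-D3(BJ)/def2-SVP in the gas phase. The third delivers a 55.8 kcal/mol barrier in electronic energy above the reactant at its lowest located minimum at ωB97X-D/6-311+G(d,p)//B3LYP-D3(BJ)/def2-SVP in the gas phase. The overall change at that single point is a reaction energy that comes to 18.3 kcal/mol in electronic energy between the separate, relaxed molecules of the two sides at ωB97X-D/6-311+G(d,p)//B3LYP-D3(BJ)/def2-SVP in the gas phase. Finally, going from B3LYP-D3(BJ)/def2-SVP to ωB97X-D/6-311+G(d,p)//B3LYP-D3(BJ)/def2-SVP, in electronic energy in the gas phase, raises the barrier, counted from the reactant at its lowest located minimum, by 3.3 kcal/mol.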